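I have one step in front of me: `COC(=O)c1cs[c:3]([N:4]=[N+:5]=[N-:1])[n:7]1>>COC(=O)c1cs[c:3]2[n:4][n:5][n:1][n:7]12`. The forecaster thought of the ring nitrogen straight away. It reasoned that N7 would attack the terminal azide nitrogen N1.

As drawn, from left to right, this step is an azide-tetrazole ring closure.

I read the left side atom by atom before I go on. C3 is a ring carbon of the thiazole. It sits between the ring sulfur and N7. The azide chain hangs on C3 through N4. Then comes N5, then the terminal N1. The drawing puts a formal plus charge on N5 and a formal minus charge on N1. The ester group stands on the ring carbon next to N7. Now the right side. N7 and N1 are bonded there. N7-N1 is the one bond that forms. Nothing breaks as drawn. The right side carries a new five-membered ring, fused to the thiazole. That is all I take from the drawing.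

Now I follow the forecaster through the barrier. It reasoned that the linear azide would have to bend strongly at N5. It argued that the lone pair on N7 would have to enter an orbital on N1 that would not be strongly electrophilic. The forecaster judged the step demanding for those two reasons. It thought the ester group would draw electron density out of the ring. That should make the lone pair on N7 less available. The forecaster concluded that the barrier would be high.

Next I follow it to the saddle point. The forecaster pictured a lone pair attacking a bent azide terminus. It assumed that N7-N1 would still be long at that point. It also assumed that the bending of the azide would be well advanced by then. The forecaster concluded that the transition state would be central.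

I stop there and turn to the calculation. How does the path run? The path runs in one stage.

I need a convention before I quote any energy. Here it is: energies are given in electronic energy at ωB97M-V/def2-TZVP//B3LYP-D3(BJ)/def2-SVP in the gas phase, unless something else is named, and a barrier is counted from the reactant at its lowest located minimum.

How high is the climb? I want it across several methods on the same geometries. With the saddle point and the minima on both sides kept as optimised at B3LYP-D3(BJ)/def2-SVP, the barrier in electronic energy above the reactant at its lowest located minimum in the gas phase comes to 24.8 kcal/mol at B3LYP-D3(BJ)/def2-SVP, 21.4 kcal/mol at B3LYP-D3(BJ)/6-31G(d), 24.3 kcal/mol at ωB97X-D/6-311+G(d,p), 25.6 kcal/mol at ωB97X-D/def2-SVP and 22.6 kcal/mol at ωB97M-V/def2-TZVP. The blind forecast of 25.0 kcal/mol for the barrier in electronic energy above the reactant at its lowest located minimum at ωB97M-V/def2-TZVP//B3LYP-D3(BJ)/def2-SVP in the gas phase came out 2.4 kcal/mol too high.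

I set the two sides against each other next. The calculation arrives at a reaction energy in electronic energy between the separate, relaxed molecules of the two sides at ωB97M-V/def2-TZVP//B3LYP-D3(BJ)/def2-SVP in the gas phase that comes to 1.7 kcal/mol.

Does a continuum medium move the climb? I take the polar medium and then the other one, each with both models. Going from the gas phase to a conductor-like polarizable continuum model of acetonitrile at B3LYP-D3(BJ)/def2-SVP, in electronic energy, moves the barrier, counted from the reactant at its lowest located minimum, by 0.4 kcal/mol, which counts as about the same. Going from the gas phase to the SMD (solvation model based on density) continuum model of acetonitrile at B3LYP-D3(BJ)/def2-SVP, in electronic energy, lowers the barrier, counted from the reactant at its lowest located minimum, by 1.2 kcal/mol. Going from the gas phase to a conductor-like polarizable continuum model of toluene at B3LYP-D3(BJ)/def2-SVP, in electronic energy, moves the barrier, counted from the reactant at its lowest located minimum, by 0.2 kcal/mol, which counts as about the same. Going from the gas phase to the SMD (solvation model based on density) continuum model of toluene at B3LYP-D3(BJ)/def2-SVP, in electronic energy, moves the barrier, counted from the reactant at its lowest located minimum, by 0.9 kcal/mol, which counts as about the same.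

Now the geometry of the closing bond. I fix its end point and then go to the saddle point. The optimised path ends with an N7-N1 distance of 1.35 Å at the product end of the path. The saddle point itself has an N7-N1 distance of 1.93 Å at the transition state. The forecast of 2.00 Å for N7-N1 came out 0.07 Å too long, which counts as a hit.

Lengths alone leave me short of the electronic picture, so I go on to charges and bond orders. The charges are IAO charges and the bond orders are of Wiberg's kind, in the IAO basis, at B3LYP-D3(BJ)/def2-SVP.

I look at the two atoms that meet, each at both points of the path. The calculation has N7 with a charge of -0.31 e at the reactant end of the path and N7 with a charge of -0.20 e at the transition state. The azide terminus shows N1 with a charge of -0.11 e at the reactant end of the path and N1 with a charge of -0.03 e at the transition state.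

How far have the bonds come? I start with the closing bond and its neighbour in the azide. The saddle point carries a bond order of 0.49 for N7-N1 beside a bond order of 2.08 for N5-N1. I then check the two bonds at C3. There I find a bond order of 1.25 for C3-N4 and a bond order of 1.46 for C3-N7. N7-N1 stands at 40% of its change in bond order. The blind forecast that the transition state would be central does not hold: the transition state is early.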